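The structures in `Cl[C:9]([CH:7]=[C:2]=[O:4])=[O:1].FC(F)[CH:10]=[O:3]>>FC(F)[C@H:10]1[O:1][C:9](Cl)=[CH:7][C:2](=[O:4])[O:3]1` place a chlorine atom on C9, which also carries the carbonyl oxygen O1 and is joined through C7 to the ketene carbon C2, itself double-bonded to O4. On the other partner, a difluoromethyl group sits on the aldehyde carbon C10, which is double-bonded to O3. Two bonds form, O1-C10 and C2-O3. The drawn product holds a six-membered ring with two ring oxygen atoms. In that product the chlorine atom is still on C9 and the difluoromethyl group is still on C10. The step drawn here, read from left to right, is a [4+2] cycloaddition of an alpha-oxoketene with a carbonyl compound to a 1,3-dioxin-4-one. Charges are IAO charges and bond orders are Wiberg bond orders in the IAO basis.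

From the structures one would expect the two new bonds to form out of step. The forecaster reasoned that C2 should be a strongly electrophilic centre and that O3 would be the natural nucleophile toward it. The chlorine on C9 was thought to reduce the donor ability of O1. The forecaster argued that O1-C10 could tighten only once C2-O3 had pulled charge into the acyl fragment. C2-O3 was therefore expected to lead and O1-C10 to trail. The forecaster concluded that the path would run in two stages through a single transition state. The forecaster judged that this transition state would lie central, with the leading bond only partly formed and the trailing one barely started. It reasoned that a ketene primed for attack should keep the barrier down while two electron-poor partners should push it up.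

The level is B3LYP-D3(BJ)/def2-SVP in the gas phase and the energies are given in electronic energy, unless something else is named; a barrier is counted from the complex of the two partners. The atoms to watch along the path are O1, C10, C2 and O3. In the calculation, at 2% of the stretch of the path in which the bonds change the electronic energy at B3LYP-D3(BJ)/def2-SVP in the gas phase is 4.6 kcal/mol above the complex of the two partners, with O1-C10 at 2.43 Å (bond order 0.05), C2-O3 at 2.40 Å (0.07).

Where does the transition state lie, and what are the O1-C10 and C2-O3 distances there? The transition state lies at 51% of the stretch of the path in which the bonds change. At 51% of the stretch of the path in which the bonds change the electronic energy at B3LYP-D3(BJ)/def2-SVP in the gas phase is 7.4 kcal/mol above the complex of the two partners, with O1-C10 at 2.08 Å (bond order 0.22), C2-O3 at 1.91 Å (0.33). The blind forecast that the transition state would be central does not hold: the two forming bonds have made 28% of their change in bond order at the transition state, on average: by that measure (under 40% early, over 60% late) it is early; where it lies on the way, in per cent of the stretch, is another measure. As for the shape of the path, the blind forecast that the path would run in two stages does not hold: the path has a single stage.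

Do C2-O3 and O1-C10 change together or one after the other? C2-O3 reaches half of its change at 64% of the stretch of the path in which the bonds change, and O1-C10 reaches half of its change at 71% of that stretch. The blind forecast that C2-O3 would change before O1-C10 along the path has the numbers leaning in its favour: they put C2-O3 ahead, though not by enough on every measure for a firm call.

The height of the saddle point comes next. The calculation gives a barrier in electronic energy above the complex of the two partners at ωB97M-V/def2-TZVP//B3LYP-D3(BJ)/def2-SVP in the gas phase that comes to 11.1 kcal/mol. The path's own profile has a barrier in electronic energy above the complex of the two partners at B3LYP-D3(BJ)/def2-SVP in the gas phase that comes to 7.4 kcal/mol. The blind forecast of 14.0 kcal/mol for the barrier in electronic energy above the complex of the two partners at B3LYP-D3(BJ)/def2-SVP in the gas phase came out 6.6 kcal/mol too high.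

The remaining stretch returns us to O1-C10 and C2-O3. At 99% of the stretch of the path in which the bonds change the electronic energy at B3LYP-D3(BJ)/def2-SVP in the gas phase is 10.8 kcal/mol below the complex of the two partners, with O1-C10 at 1.48 Å (bond order 0.85), C2-O3 at 1.42 Å (0.90). The point at 99% of that stretch is not the path's end: its energy stands 5.2 kcal/mol above the minimum at the product end of the path. The step as a whole has a -16.0 kcal/mol reaction energy in electronic energy between the minima at the two ends of the path at B3LYP-D3(BJ)/def2-SVP in the gas phase.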